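`C[C:4]#[N+:7][CH2-:1].C/[CH:5]=[CH:8]/C(F)(F)F`

Which bonds among C1, C4, C5, N7 and C8 have to be made and broken is read from the labelled reaction: `C[C:4]#[N+:7][CH2-:1].C/[CH:5]=[CH:8]/C(F)(F)F>>C[C:4]1=[N:7][CH2:1][C@@H:5](C)[C@@H:8]1C(F)(F)F`. As drawn, from left to right, this step is a 1,3-dipolar cycloaddition of a nitrile ylide to an alkene. The left side holds two molecules. In the nitrile ylide `C[C:4]#[N+:7][CH2-:1]`, C4 carries a methyl group and is triply bonded to N7, which bears a formal positive charge, and C1 is a methylene end with a formal negative charge. The alkene `C/[CH:5]=[CH:8]/C(F)(F)F` has a methyl group on C5 and a trifluoromethyl group on C8, drawn trans across the double bond. The right side holds one molecule, `C[C:4]1=[N:7][CH2:1][C@@H:5](C)[C@@H:8]1C(F)(F)F`, a five-membered ring with one nitrogen atom in it. Two bonds form: C4-C8 joins the methyl-bearing carbon of the ylide to the carbon with the trifluoromethyl group, and C1-C5 joins the methylene end to the carbon with the methyl group. No bond breaks as drawn. C8-C5 drops to a single bond. The carbon-nitrogen triple bond of the ylide appears in the ring as a carbon-nitrogen double bond. Both formal charges are absent from the product. C5 and C8 are drawn as stereocentres in the product. Energies, geometries and harmonic frequencies alike come from B3LYP-D3(BJ)/def2-SVP, gas phase; for both reaction energies the reactant side's energy is taken off the product side's: a difference between the separate, relaxed molecules of the two sides; throughout this class two molecules become one. This step has an electronic reaction energy of -73.4 kcal/mol; with zero-point energy it stands at -67.3 kcal/mol: a correction of +6.1 kcal/mol. The correction is a change in zero-point energy, the energy that every vibration keeps even at absolute zero: where two molecules join, part of their translation and rotation turns into new vibrations, which add to the product side's zero-point energy. Over all 22,029 computed steps in which two molecules become one, whatever their class, none larger than 28 non-hydrogen atoms, around a median of +4.5 kcal/mol, four in five of the corrections lie from +3.4 kcal/mol to +5.6 kcal/mol; for a step whose class is not counted, that gives: electronic reaction energy plus 4.5 kcal/mol, margin 1.1 kcal/mol. That count is mostly of cycloadditions, though, and a whole class of any kind can lie outside its margin. +6.1 kcal/mol is the median correction of 262 counted steps of this one class; four in five of them lie from +5.6 kcal/mol to +6.6 kcal/mol; the step told here stands inside that range. The class's rule gives a further step's reaction energy with zero-point energy as its electronic reaction energy plus 6.1 kcal/mol, give or take 0.5 kcal/mol, as far as that range reaches from the median; it is the correction's spread that the margin measures: how accurate the reaction energy is at this level is another matter. Here the rule by the count of molecules yields -68.9 kcal/mol and the calculation -67.3 kcal/mol: a gap of 1.6 kcal/mol, outside that rule's margin of 1.1 kcal/mol. With the class's median, -73.4 kcal/mol plus 6.1 kcal/mol, the estimate for this step, -67.3 kcal/mol, meets the computed value to the tenth; here the class's rule comes nearer.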